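What does the barrier of this step come to in two kinds of calculation, and what should I allow for on a next step of its kind?

Begin with the groups at the reacting atoms in `C[CH:5](C)[C:3](C)(C)[CH:4]=O>>C[C:5](C)=[C:3](C)C.O=[CH2:4]`: C3 bears two methyl groups and the aldehyde carbon C4, and its neighbour C5 bears two methyl groups and one hydrogen, H5. The bonds that change in this step: a carbon-hydrogen bond forms, a carbon-carbon bond breaks, a carbon-hydrogen bond breaks and a carbon-carbon single bond becomes a double bond; the members of its class, steps that start from one molecule, drawn from two public data sets and recomputed here, share this pattern. For the class it counts which bonds change and which of them share an atom, nothing else in the molecule; no member has more than 10 non-hydrogen atoms.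

The reactant is a single branched aldehyde, and C3 carries no hydrogen of its own. C4 is the carbonyl carbon, doubly bonded to oxygen and bearing one hydrogen. The step takes this one molecule apart into two: an alkene and formaldehyde. C3-C4 breaks, which detaches the carbonyl carbon from the skeleton. C5-H5 breaks as well, and H5 passes to the carbonyl carbon as C4-H5 forms. The atoms C3, C4, C5 and H5 make up a ring of four atoms at the saddle point. C3-C5 rises to a double bond in the alkene, and C4, now bearing two hydrogens beside its oxygen, is the carbon of formaldehyde.

Geometries from B3LYP-D3(BJ)/def2-SVP; on them electronic energies in the gas phase, barriers from the minimum at the reactant end of the path. 65.5 kcal/mol at B3LYP-D3(BJ)/def2-SVP, 69.1 kcal/mol at ωB97M-V/def2-TZVP: this step's barrier moves by +3.6 kcal/mol between the two. For that change the class's median is +2.7 kcal/mol over 309 steps computed alike; eight of ten lie between +0.1 kcal/mol and +5.4 kcal/mol; this step lies inside that span. What carries over to a next step computed alike is the barrier at B3LYP-D3(BJ)/def2-SVP plus the class's median, with an allowance of 2.7 kcal/mol, as an estimate of the barrier at ωB97M-V/def2-TZVP: of the steps counted, eight of ten or more bear that out. If nothing is added, this step's barrier at B3LYP-D3(BJ)/def2-SVP is 3.6 kcal/mol off the one at ωB97M-V/def2-TZVP; adding the median gives 68.2 kcal/mol and leaves 0.9 kcal/mol: within the allowance. This step is one of the 309 steps counted.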